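How close does a forecast made from the bare structures come to what the calculation gives for this step?

Let us start with what the forecaster could see: the structures and the bonds that change, and none of the calculation's numbers. The step as drawn is `CO[C:4]1=[CH:3]C(=O)CCC1.C[C:9](=[O:2])[O:5][OH:6]>>CO[C@:4]12CCCC(=O)[C@H:3]1[O:6]2.C[C:9]([OH:2])=[O:5]`. The step drawn here, read from left to right, is an epoxidation of an alkene by a peracid (the Prilezhaev reaction). Partner A is `CO[C:4]1=[CH:3]C(=O)CCC1`, which bears C3 and C4, and partner B is `C[C:9](=[O:2])[O:5][OH:6]`, which bears O2, O5, O6, H6 and C9.

Read the structures slowly. Partner A is a six-membered ring. C4 bears the methoxy group and is double-bonded to C3, and C3 is joined to the ketone carbon. In partner B, O6 carries H6 and is joined to O5, O5 is joined to C9, and O2 is the carbonyl oxygen on C9. Now compare the two sides. C4-O6 and C3-O6 form, so O6 ends up bridging C3 and C4, and C4-C3 drops to a single bond. O6-O5 and O6-H6 break and H6-O2 forms. O5-C9 rises to a double bond and C9-O2 drops to a single bond.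

The forecaster reasoned that the methoxy group on C4 would donate electron density into the double bond and that the ketone next to C3 would pull density away. It expected a barrier below that of a plain alkyl-substituted alkene and above that of a simple enol ether. The forecaster argued that positive charge would sit best on C4. It reasoned that O6 should therefore lean toward C3. The forecaster pictured H6 roughly midway between O6 and O2 at the saddle point. It judged that the carbon-oxygen bonds would be partly formed while the peroxide bond would have stretched. The forecaster concluded that the saddle point would be central.

Now the calculation. There, the path has a single stage. Its saddle point has C4-O6 at 2.26 Å at the transition state and C3-O6 at 2.02 Å. The forecast of 2.00 Å for C3-O6 proved 0.02 Å too short, which counts as a hit. Turn next to the moving hydrogen, where the optimised structure has O6-H6 at 1.01 Å and H6-O2 at 1.61 Å. For that contact, the forecast of 1.35 Å for H6-O2 proved 0.26 Å too short. The peroxide link goes from O6-O5 at 1.43 Å at the reactant end of the path to O6-O5 at 1.87 Å at the transition state.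

How far has each bond come? The charges are IAO charges and the bond orders are of Wiberg's kind, in the IAO basis, at B3LYP-D3(BJ)/def2-SVP. C3-O6 has made 40% of its change in bond order at the transition state, and C4-O6 has made 17% of its change in bond order. On the peroxide side, O6-O5 has made 51% of its change in bond order. For the hydrogen, O6-H6 has made 9% of its change in bond order, and H6-O2 has made 14% of its change in bond order. On average the several forming and breaking bonds stand at 26% of their change in bond order. The blind forecast that the transition state would be central does not hold: the transition state is early.

Next, take the partners as a pair. The gap from the HOMO of partner B to the LUMO of partner A at B3LYP-D3(BJ)/def2-SVP, 6.8 eV, is larger than the gap from the HOMO of partner A to the LUMO of partner B at B3LYP-D3(BJ)/def2-SVP, 5.9 eV. Between them, partner A has given up 0.39 e of charge at the transition state.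

That leaves the energies. Energies are given in enthalpy at ωB97M-V/def2-TZVP//B3LYP-D3(BJ)/def2-SVP in the gas phase and a barrier is counted from the separated molecules, unless something else is named. Across the whole step the calculation places a reaction energy of -43.0 kcal/mol between the separate, relaxed molecules of the two sides, in enthalpy at ωB97M-V/def2-TZVP//B3LYP-D3(BJ)/def2-SVP in the gas phase. How is the climb built up? The 2.2 kcal/mol of electronic energy to distort partner A, the 30.4 kcal/mol of electronic energy to distort partner B and the electronic interaction energy of -23.8 kcal/mol between them add up to the barrier of 8.8 kcal/mol in electronic energy above the separated molecules at B3LYP-D3(BJ)/def2-SVP in the gas phase. The step faces a barrier of 21.5 kcal/mol above the separated molecules, in enthalpy at ωB97M-V/def2-TZVP//B3LYP-D3(BJ)/def2-SVP in the gas phase. The blind forecast of 15.0 kcal/mol for the barrier in enthalpy above the separated molecules at ωB97M-V/def2-TZVP//B3LYP-D3(BJ)/def2-SVP in the gas phase proved 6.5 kcal/mol too low.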